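At the sight of `O/[C:5](=[N:4]/[H])[NH:7][CH2:9][CH3:3]>>[NH:7]=[CH2:9].[CH4:3].O[C:5]#[N:4]` the forecaster thought of a six-membered cyclic fragmentation. What can be read off the drawing alone? H4 leaves N4 for C3, so C3-H4 forms and N4-H4 breaks. N7-C5 and C9-C3 break as well, C5-N4 rises to a triple bond, and C9-N7 rises to a double bond. Three molecules come out of one reactant.

What would such a change cost? The forecaster reasoned that this fragmentation should be costly. It argued that a carbon-carbon bond and a nitrogen-hydrogen bond would be lost, with one new carbon-hydrogen bond and the pi bonds of the fragments to pay for them. The forecaster judged that the methyl carbon would be a poor hydrogen acceptor. The forecaster assumed an endothermic reaction overall, so that the saddle point would sit on the product side. It pictured the hydrogen already close to carbon and the N7-C5 bond stretched, and it concluded that the transition state would be late. The forecaster guessed a barrier and a length for each of C3-H4 and N7-C5.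

How high is the climb, and on what scale? What follows is electronic energy at ωB97M-V/def2-TZVP on geometries from B3LYP-D3(BJ)/def2-SVP in the gas phase wherever nothing else is named, with each barrier counted from the minimum at the reactant end of the path. What does the step cost from end to end? The step as a whole carries a reaction energy of 30.5 kcal/mol in electronic energy between the minima at the two ends of the path at ωB97M-V/def2-TZVP//B3LYP-D3(BJ)/def2-SVP in the gas phase. For the climb itself, the calculation gives a 92.1 kcal/mol barrier in electronic energy above the minimum at the reactant end of the path at ωB97M-V/def2-TZVP//B3LYP-D3(BJ)/def2-SVP in the gas phase. The blind forecast of 63.0 kcal/mol for the barrier in electronic energy above the minimum at the reactant end of the path at ωB97M-V/def2-TZVP//B3LYP-D3(BJ)/def2-SVP in the gas phase was 29.1 kcal/mol too low.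

Where is the hydrogen at the top of that climb? The bond it leaves has N4-H4 at 1.02 Å at the reactant end of the path, then N4-H4 at 1.45 Å at the transition state. The bond it enters shows C3-H4 at 1.10 Å at the product end of the path, and the saddle geometry has C3-H4 at 1.28 Å at the transition state. The forecast of 1.45 Å for C3-H4 was 0.17 Å too long.

Then the link between C5 and N7. The optimised structures hold N7-C5 at 1.40 Å at the reactant end of the path and N7-C5 at 1.55 Å at the transition state. The forecast of 2.05 Å for N7-C5 was 0.50 Å too long.

The carbon-carbon bond remains to be asked about. Along the path it passes through C9-C3 at 1.53 Å at the reactant end of the path and C9-C3 at 2.35 Å at the transition state.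

Distance alone leaves open how far the bonding has changed. What has to be known next is the electron count in each bond. The bond orders are of Wiberg's kind, in the IAO basis and the charges are IAO charges, at B3LYP-D3(BJ)/def2-SVP. The incoming hydrogen contact carries a C3-H4 bond order of 0.57 at the transition state, and the outgoing one an N4-H4 bond order of 0.33. The bond order of N7-C5 at the transition state, 0.78, is larger than that of C9-C3, 0.28. The multiple bonds in the making show a C5-N4 bond order of 2.09 at the transition state and a C9-N7 bond order of 1.49.

Does charge reach the methyl carbon? C3 carries a charge of -0.40 e on C3 at the reactant end of the path, and a charge of -0.57 e on C3 at the transition state.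

How far has each bond come, as a share of its whole change? C3-H4 has covered 60% of the way to its product bond order, and N4-H4 has covered 65% of the way to its product bond order. C9-C3 has covered 73% of the way to its product bond order, while N7-C5 has covered 30% of the way to its product bond order. On average the four forming and breaking bonds stand at 57% of their change in bond order. The same structure has a synchronicity of 0.84 at the transition state.

How is the change spread along the path? The path runs in one stage. Along the path N7-C5 lags behind C9-C3, and along the path N4-H4 and C3-H4 change together.

That leaves the look of the saddle point. The blind forecast that the transition state would be late does not hold: the saddle point is central.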